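Only the drawing lay open at the start of this case: `C[C:9]1=[C:6](c2ccccc2F)[CH2:2][O:5][S@:1](=O)[CH2:7]1>>C[C:9]([C:6](c1ccccc1F)=[CH2:2])=[CH2:7].O=[S:1]=[O:5]`. The forecaster saw that drawing, the bonds marked to change, the level and the medium, and it saw no number of the calculation.

The drawing itself can be read without any computing. The reactant `C[C:9]1=[C:6](c2ccccc2F)[CH2:2][O:5][S@:1](=O)[CH2:7]1` holds a ring of six atoms, running C9, C6, C2, O5, S1, C7 and back to C9. C9 carries a methyl group and C6 a fluorophenyl group, with a double bond between these two carbons. C2 and C7 are the two methylene carbons of the ring, C2 bonded to O5 and C7 bonded to S1, and S1 carries a second oxygen outside the ring. On the right of the arrow stand the diene `[CH2:7]=[C:9](C)[C:6](=[CH2:2])c1ccccc1F` and sulfur dioxide, `O=[S:1]=[O:5]`. As drawn, C7-S1 and C2-O5 break, C7-C9 and C6-C2 rise to double bonds, C9-C6 drops to a single bond, and O5-S1 rises to a double bond. The step drawn here, read from left to right, is a retro-hetero-Diels-Alder loss of sulfur dioxide from a sultine to a diene.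

From these structures the forecaster reasoned that the ring was weakly bound at sulfur. It thought that the carbon-oxygen and carbon-sulfur bonds should both be long and polarized. It expected a stable conjugated diene and a small stable gas on the product side to keep the barrier down. The forecaster argued that the aryl group on C6 should conjugate with the developing double bond at C2, and that this should help C2-O5 to stretch. It reasoned that the departure of oxygen should be assisted by the sulfur centre reorganizing toward a second double bond to oxygen. The forecaster assumed that the gain in entropy from the departing fragment should ease the free-energy barrier as well. It expected a clearly stretched C2-O5 at the transition state and a stretched C7-S1 beside it. The forecaster concluded that the transition state should be central. The forecaster guessed one value for the barrier and one for each of the two lengths.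

The transition state on this path is exo, and its reacting atoms form a ring of six atoms. The optimised structure has a single imaginary frequency of 378i cm-1. Geometry is the natural place to begin, and the sulfur side of the ring comes up for review here. The path opens with C7-S1 measuring 1.90 Å at the reactant end of the path, and the optimised structure has C7-S1 measuring 2.31 Å at the transition state. The forecast of 2.35 Å for C7-S1 was 0.04 Å too long, which counts as a hit. The oxygen side of the ring shows C2-O5 measuring 1.44 Å at the reactant end of the path and C2-O5 measuring 1.96 Å at the transition state. The forecast of 2.05 Å for C2-O5 was 0.09 Å too long, which counts as a hit.

These lengths describe one point of the path, and the height of that point is a separate question. Barriers are counted from the minimum at the reactant end of the path; unless something else is named they are given in free energy (harmonic, 1 M), in the gas phase, at ωB97M-V/def2-TZVP//B3LYP-D3(BJ)/def2-SVP. For this step the calculation arrives at a barrier in free energy (harmonic, 1 M) above the minimum at the reactant end of the path at ωB97M-V/def2-TZVP//B3LYP-D3(BJ)/def2-SVP in the gas phase that comes to 22.4 kcal/mol. The blind forecast of 24.0 kcal/mol for the barrier in free energy (harmonic, 1 M) above the minimum at the reactant end of the path at ωB97M-V/def2-TZVP//B3LYP-D3(BJ)/def2-SVP in the gas phase was 1.6 kcal/mol too high, which counts as a hit. The step as a whole comes with a reaction energy of -0.8 kcal/mol in free energy (harmonic, 1 M) between the minima at the two ends of the path at ωB97M-V/def2-TZVP//B3LYP-D3(BJ)/def2-SVP in the gas phase.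

What remains is the look of the transition state, and for that the measure is the bond order. The bond orders are of Wiberg's kind, in the IAO basis and the charges are IAO charges, at B3LYP-D3(BJ)/def2-SVP. The bond order of C7-S1 at the transition state, 0.41, and that of C2-O5, 0.40, are about the same. Among the other bonds of the ring, the structure has C7-C9 with a bond order of 1.39 at the transition state and C6-C2 with a bond order of 1.39. The remaining two ring bonds appear as O5-S1 with a bond order of 1.11 and C9-C6 with a bond order of 1.35. The charges offer a further view of the atoms that leave as sulfur dioxide. The ring oxygen carries -0.56 e on O5 at the reactant end of the path and -0.68 e on O5 at the transition state. The sulfur atom has 1.24 e on S1 at the reactant end of the path and 1.24 e on S1 at the transition state. Turning to the motion at the saddle point, of the stretching of the two breaking bonds in the imaginary mode, C7-S1 makes up 23%; of the stretching of the two breaking bonds in the imaginary mode, C2-O5 makes up 77%. Along the path the bonds change in one stage, and along the path C2-O5 and C7-S1 change together. The final question is how far the two breaking bonds have travelled. C7-S1 has made 52% of its change in bond order at the transition state, and C2-O5 has made 57% of its change in bond order. On average the two breaking bonds stand at 55% of their change in bond order. The blind forecast that the transition state would be central holds: the transition state is central.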